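`C/[N:2]=[CH:1]/[CH2:3][C:8]#N`

A methyl group sits on the imine nitrogen N2, and a cyano group, bound through its carbon C8, sits on the methylene carbon C3, next to the imine carbon C1. The step, as drawn, is `C/[N:2]=[CH:1]/[CH2:3][C:8]#N>>C[N:2]([C:8]#N)[CH:1]=[CH2:3]`. Its class: steps of two public data sets, computed anew, in which bonds between the same elements form, break and change their order in the same pattern.

What is the reactant? It is an open-chain imine with a cyano group at one end: six heavy atoms, no ring and no formal charge. N2 bears the methyl group and a double bond to C1. C1 bears one hydrogen and C3. C3 bears two hydrogens and C8. C8 bears a triple bond to the terminal nitrogen.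

Which bonds change? Four bonds change, all among the atoms N2, C1, C3 and C8. The C3-C8 bond breaks. The N2-C8 bond forms. C3-C1 rises to a double bond. C1-N2 drops to a single bond. As drawn, every hydrogen stays on its atom, and the methyl group and the triple bond of the cyano group stand outside these changes.

What travels, and between which atoms? The cyano group travels as a unit from carbon to nitrogen, across the two ends of the three-atom chain N2, C1, C3. At the saddle point the reacting atoms form a ring of four atoms: N2, C1, C3 and C8.

What is new in the product, `C[N:2]([C:8]#N)[CH:1]=[CH2:3]`? It is an isomer of the reactant, again without a ring or a formal charge. N2 now bears three carbons: the methyl carbon, C1 and C8. C1 and C3 now make up a vinyl group, with C3 as its methylene end.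

Barriers from the minimum at the reactant end of the path, in electronic energy, in the gas phase, on geometries optimised at B3LYP-D3(BJ)/def2-SVP. At M06-2X/def2-TZVP this step's barrier is 68.0 kcal/mol, at ωB97M-V/def2-TZVP 68.1 kcal/mol: a move by +0.1 kcal/mol. In its class, 282 steps computed alike, the same change comes to -0.1 kcal/mol in the median and to between -0.8 kcal/mol and +1.0 kcal/mol in eight of ten: this step lies inside that span. The class's median move, -0.1 kcal/mol, is small: what counts on a next step of this class computed alike is the allowance: the barrier at M06-2X/def2-TZVP with the median added came within 1.1 kcal/mol of the barrier at ωB97M-V/def2-TZVP in eight of ten or more of these steps. For this step too the sum came within the allowance: 67.9 kcal/mol, 0.2 kcal/mol from its barrier at ωB97M-V/def2-TZVP; with nothing added the two barriers lie 0.1 kcal/mol apart; this step is one of the 282 steps counted.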